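Bonds to break in `C/[N:5]=[C:9](\c1ccc(OC(F)(F)F)cc1)[N:4]=[N+:8]=[N-:7]>>C[n:5]1[c:9](-c2ccc(OC(F)(F)F)cc2)[n:4][n:8][n:7]1`: none as drawn; the one bond to make is N5-N7. As drawn, from left to right, this step is an azide-tetrazole ring closure.

Each side is a single molecule, and the two are isomers. The left side is an open chain of five atoms, running N5, C9, N4, N8, N7. N5 carries a methyl group and is double-bonded to C9. C9 has three partners: N5, N4 and a carbon of a benzene ring. That benzene ring bears a trifluoromethoxy group para to C9. N4 begins the azide group, three nitrogens in a row, N4, N8 and N7, drawn with cumulated double bonds, a formal plus charge on N8 and a formal minus charge on N7. The two ends of the chain, N5 and N7, are the atoms that get joined.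

The right side is a tetrazole: a five-membered ring of four nitrogens and one carbon, with no formal charges drawn. Reading round it from the methyl-bearing nitrogen gives N5, C9, N4, N8, N7 and then back to N5 through the new bond. Written out with localised bonds, N5-C9 and N4-N8 drop to single bonds and C9-N4 rises to a double bond. N5 is now bonded to three atoms: its methyl carbon, C9 and N7. The methyl group on N5 and the aryl group on C9 stand on neighbouring ring atoms.

Both levels are run on one set of geometries, from B3LYP-D3(BJ)/def2-SVP; the comparison is of electronic energies in the gas phase; reaction energies are differences between the reactant and the product, each at its lowest located minimum. This step's reaction energy reads -17.9 kcal/mol at B3LYP-D3(BJ)/def2-SVP and -23.1 kcal/mol at ωB97M-V/def2-TZVP; the shift is -5.2 kcal/mol. Among the 401 steps counted for this class, the shift has a median of -5.7 kcal/mol, eight of ten from -6.2 kcal/mol to -5.1 kcal/mol; among those counted, this step lies inside that span. For a further step in this class, its reaction energy at B3LYP-D3(BJ)/def2-SVP less 5.7 kcal/mol stands for the one at ωB97M-V/def2-TZVP, with a margin of 0.6 kcal/mol, as far as that span reaches from the median; the margin is on the shift between the two levels alone, not on how accurate either level is. For this step the rule yields -17.9 kcal/mol less 5.7 kcal/mol, that is -23.6 kcal/mol, against -23.1 kcal/mol at ωB97M-V/def2-TZVP, 0.5 kcal/mol away, inside the margin.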